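The bonds to make and to break in this step carry the atom labels of the reaction as drawn, `N#CC[N:3]=[N+:9]=[N-:1].O=C(C(F)(F)F)[CH:8]=[CH2:7]>>N#CC[N:3]1[N:9]=[N:1][C@H:8](C(=O)C(F)(F)F)[CH2:7]1`. The step drawn here, read from left to right, is a 1,3-dipolar cycloaddition of an azide to an alkene. N3-C7 forms and N1-C8 forms; these are the two new bonds, and no bond breaks outright. N3-N9 drops to a single bond, and C7-C8 drops to a single bond. Between N9 and N1 a double bond stands on each side of the arrow. The azide, `N#CC[N:3]=[N+:9]=[N-:1]`, is a chain of three nitrogen atoms. N3 is its inner end: it carries a methylene group, and that methylene group carries the cyano group. N9 is the middle atom and bears the formal positive charge, while N1 is the outer end and bears the formal negative charge. The alkene, `[CH2:7]=[CH:8]C(=O)C(F)(F)F`, is a vinyl ketone. Its C8 is the internal alkene carbon, with one hydrogen and the carbonyl carbon of the ketone, and that carbonyl carbon carries the trifluoromethyl group. C7 is the terminal methylene end, with two hydrogens. By the labels, the substituted nitrogen N3 meets the methylene end C7, and the outer nitrogen N1 meets C8, the carbon that bears the ketone. The product, `N#CC[N:3]1[CH2:7][C@@H:8](C(=O)C(F)(F)F)[N:1]=[N:9]1`, has a new five-membered ring of N3, N9, N1, C8 and C7, and the formal charges of the azide are gone. N3 now bears the cyanomethyl group as well as N9 and C7, and C8 bears N1, C7, the ketone and one hydrogen, as a stereocentre drawn in one configuration. Electronic energies in the gas phase, barriers from the separated molecules; both levels on geometries from B3LYP-D3(BJ)/def2-SVP. The barrier of this step: 8.1 kcal/mol at B3LYP-D3(BJ)/def2-SVP; 14.2 kcal/mol at ωB97M-V/def2-TZVP; the move, +6.1 kcal/mol. That move has a median of +6.3 kcal/mol in its class (443 steps computed alike) and runs from +5.4 kcal/mol to +7.2 kcal/mol in eight of ten: this step lies inside that span. What to allow for on a next step of this class computed alike: 0.9 kcal/mol around the barrier at B3LYP-D3(BJ)/def2-SVP with the class's median added, as in eight of ten or more of these steps. For this step the sum is 14.4 kcal/mol and the barrier at ωB97M-V/def2-TZVP 14.2 kcal/mol: 0.2 kcal/mol apart, within the allowance.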